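A: In `C[C@@H:3]1[CH:2]=[C:8](C2OCCO2)[CH2:9][N:4]=[N:5]1>>C/[CH:3]=[CH:2]\[C:8](C1OCCO1)=[CH2:9].[N:4]#[N:5]`, the left side has a methyl group on C3, a dioxolane ring on C8 and a bare methylene at C9. The six-membered ring also holds the azo unit N4-N5, bonded to C9 and C3.

B: Which bonds change?

A: C3-N5 breaks and C9-N4 breaks. C3-C2 rises to a double bond, C8-C9 rises to a double bond, and C2-C8 drops to a single bond. N4 and N5 leave as dinitrogen.

A: The step drawn here, read from left to right, is a retro-Diels-Alder loss of dinitrogen from a 3,6-dihydropyridazine to a diene.

B: What would one expect from these structures for the barrier?

A: The forecaster reasoned that both carbon-nitrogen bonds should stretch in one concerted event. It expected the methyl group on C3 to stabilise the character developing at that carbon. It reasoned that the dioxolane ring on C8 would change the barrier only marginally. It expected the diene conjugation to be fully developed at the transition state.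

B: And the energy balance?

A: The forecaster reasoned that two carbon-nitrogen single bonds, a carbon-carbon pi bond and a nitrogen-nitrogen double bond would be traded for a nitrogen-nitrogen triple bond and two conjugated carbon-carbon pi bonds. That trade should release energy on balance.

B: Then let us have the calculation. What is the convention?

A: Barriers are counted from the reactant at its lowest located minimum; unless something else is named they are given in electronic energy, in the gas phase, at ωB97M-V/def2-TZVP//B3LYP-D3(BJ)/def2-SVP.

B: So how high is the bare saddle point?

A: The calculation gives a barrier of 18.1 kcal/mol in electronic energy above the reactant at its lowest located minimum at ωB97M-V/def2-TZVP//B3LYP-D3(BJ)/def2-SVP in the gas phase. The blind forecast of 27.0 kcal/mol for the barrier in electronic energy above the reactant at its lowest located minimum at ωB97M-V/def2-TZVP//B3LYP-D3(BJ)/def2-SVP in the gas phase was 8.9 kcal/mol too high.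

B: What is the next kind of energy?

A: The step then has a barrier of 16.1 kcal/mol in electronic energy with zero-point energy above the reactant at its lowest located minimum at ωB97M-V/def2-TZVP//B3LYP-D3(BJ)/def2-SVP in the gas phase.

B: Enthalpy?

A: For that kind of energy the step shows a barrier of 16.4 kcal/mol in enthalpy above the reactant at its lowest located minimum at ωB97M-V/def2-TZVP//B3LYP-D3(BJ)/def2-SVP in the gas phase.

B: And free energy?

A: The harmonic treatment yields a barrier of 15.7 kcal/mol in free energy (harmonic, 1 atm) above the reactant at its lowest located minimum at ωB97M-V/def2-TZVP//B3LYP-D3(BJ)/def2-SVP in the gas phase.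

B: What does the treatment of low modes after Grimme do?

A: It places each vibration's entropy between that of a harmonic oscillator and that of a free rotor, the softer the vibration the closer to the rotor, while zero-point energy and enthalpy stay harmonic.

B: What does the step show with it?

A: Here we have a barrier of 15.8 kcal/mol in free energy (low modes after Grimme, 1 atm) above the reactant at its lowest located minimum at ωB97M-V/def2-TZVP//B3LYP-D3(BJ)/def2-SVP in the gas phase.

B: Now change the standard state.

A: That yields a barrier of 15.8 kcal/mol in free energy (low modes after Grimme, 1 M) above the reactant at its lowest located minimum at ωB97M-V/def2-TZVP//B3LYP-D3(BJ)/def2-SVP in the gas phase. The harmonic counterpart is a barrier of 15.7 kcal/mol in free energy (harmonic, 1 M) above the reactant at its lowest located minimum at ωB97M-V/def2-TZVP//B3LYP-D3(BJ)/def2-SVP in the gas phase.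

B: Where does the step lead?

A: The path ends at a reaction energy of -34.9 kcal/mol in electronic energy between the minima at the two ends of the path at ωB97M-V/def2-TZVP//B3LYP-D3(BJ)/def2-SVP in the gas phase. The same path carries a reaction energy of -31.3 kcal/mol in electronic energy between the minima at the two ends of the path at B3LYP-D3(BJ)/def2-SVP in the gas phase.

B: And for the separate molecules?

A: Separating them gives a reaction energy of -32.4 kcal/mol in electronic energy between the separate, relaxed molecules of the two sides at ωB97M-V/def2-TZVP//B3LYP-D3(BJ)/def2-SVP in the gas phase. The blind forecast of -45.0 kcal/mol for the reaction energy in electronic energy between the separate, relaxed molecules of the two sides at ωB97M-V/def2-TZVP//B3LYP-D3(BJ)/def2-SVP in the gas phase was 12.6 kcal/mol too low.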